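To the forecaster the reactant `[H]/N=C/[C@H](C)CC=C` looked like a hydrogen donor and a hydrogen acceptor joined in one chain, and it pictured a double hydrogen transfer in a single event. The labelled reaction is `C[C@H](C[CH:7]=[CH2:5])/[CH:1]=[N:4]/[H]>>C[C@H](C[CH2:7][CH3:5])[C:1]#[N:4]`. As drawn, C1-H1 breaks and N4-H4 breaks, while C7-H1 forms and C5-H4 forms. The product `[CH3:5][CH2:7]C[C@@H](C)[C:1]#[N:4]` carries a cyano group where the reactant has an imine, and a saturated propyl chain where the reactant has a terminal alkene. The six reacting atoms C1, H1, C7, C5, H4 and N4 form a ring at the transition state.

On the barrier, the forecaster reasoned that the carbon-hydrogen bond at C1 is strong and unpolarised. It thought that the cyano group would gain its stabilisation only late. The forecaster judged the alkene to be unactivated, so that neither hydrogen would meet a particularly receptive carbon. It thought that the methyl group and the tether would contribute nothing of electronic weight. The forecaster concluded that the climb should be a demanding one, although it expected the conversion itself to release energy.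

On the geometry, the forecaster argued that the nitrogen-hydrogen bond is the more polar and the weaker of the two breaking bonds, so it expected H4 to be the further transferred of the two hydrogens. Both breaking bonds were expected to be clearly stretched, with neither transfer complete. On the position of the saddle point, the forecaster reasoned that the energy release would be offset by the cost of the bicyclic arrangement, so it expected a central transition state.

The geometry comes before the energies. In the reactant the calculation gives C1-H1 measuring 1.10 Å in the reactant as the data set optimised it and N4-H4 measuring 1.03 Å. The saddle point shows 1.16 Å for C1-H1 and 1.39 Å for N4-H4 and 1.80 Å for C7-H1 and 1.39 Å for C5-H4 at the transition state. For the two new bonds in the product the calculation gives C7-H1 measuring 1.10 Å in the product as the data set optimised it and C5-H4 measuring 1.10 Å.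

A word on definitions is needed before the electronic picture: bond orders are Wiberg bond orders in the IAO basis and charges are IAO charges, at B3LYP-D3(BJ)/def2-SVP on the data set's geometries. For the pair of bonds to H4 the calculation gives an N4-H4 bond order of 0.46 at the transition state and a C5-H4 bond order of 0.46. For the pair of bonds to H1 it gives a C1-H1 bond order of 0.75 and a C7-H1 bond order of 0.17. On how far the breaking bonds have come: C1-H1 has made 19% of its change in bond order, and N4-H4 has made 50% of its change in bond order. On the forming bonds: C7-H1 has made 18% of its change in bond order, and C5-H4 has made 47% of its change in bond order. Comparing the two breaking bonds, N4-H4 is further along than C1-H1 at the transition state. Over all four, on average the four forming and breaking bonds stand at 34% of their change in bond order at the transition state. The two heavy-atom bonds of the ring show a C5-C7 bond order of 1.45 and a C1-N4 bond order of 2.11.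

The charges on the two atoms between which H4 sits can be set side by side as well. In the reactant the calculation gives -0.30 e on C5 in the reactant as the data set optimised it and -0.42 e on N4. At the saddle point it gives -0.39 e on C5 at the transition state and -0.36 e on N4.

For the energies a convention has to be fixed: the level is B97-D3/def2-mSVP in the gas phase and the energies are given in electronic energy, unless something else is named; a barrier is counted from the reactant as the data set optimised it. Bond orders, charges and any energy named at B3LYP-D3(BJ)/def2-SVP are ours, on the geometries of the data set of Grambow, Pattanaik and Green; the energies at B97-D3/def2-mSVP are that set's own; it checked that the motion of the imaginary mode fits the bonds that change, and it reports no path followed down from the saddle point. The data set lists this step in the opposite direction: the side told here as the reactant is the one that it lists as the product, and the barrier told here is counted from the data set's own energies of the saddle point and of that side. The calculation gives a barrier in electronic energy at B97-D3/def2-mSVP in the gas phase (above the reactant as the data set optimised it) that comes to 62.0 kcal/mol. A second functional on the same geometries gives a barrier in electronic energy at B3LYP-D3(BJ)/def2-SVP//B97-D3/def2-mSVP in the gas phase (above the reactant as the data set optimised it) that comes to 69.2 kcal/mol. Between the two sides the calculation gives a reaction energy of -23.4 kcal/mol in electronic energy at B97-D3/def2-mSVP in the gas phase (between the two sides as the data set optimised them). For the way back it gives a reverse barrier in electronic energy at B97-D3/def2-mSVP in the gas phase (above the product as the data set optimised it) that comes to 85.4 kcal/mol.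

The verdicts can now be taken item by item. On the height of the climb: the blind forecast of 40.0 kcal/mol for the barrier in electronic energy at B97-D3/def2-mSVP in the gas phase (above the reactant as the data set optimised it) lies 22.0 kcal/mol under the calculated value. On the carbon-hydrogen bond that breaks: the blind forecast of 1.38 Å for C1-H1 at the transition state is 0.22 Å longer than the calculated value. On the nitrogen-hydrogen bond that breaks: the forecast of 1.25 Å for N4-H4 is 0.14 Å shorter than the calculated value and counts as a hit. On where the saddle point stands between the two sides: the blind forecast that the transition state would be central does not hold: the saddle point is early.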